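In `Cc1cc[c:5]([C:1](=[O:8])[N-:6][Br:3])cc1>>Cc1cc[c:5]([N:6]=[C:1]=[O:8])cc1.[Br-:3]`, how much of the bond between N6 and Br3 survives at the transition state?

The step drawn here, read from left to right, is a Hofmann rearrangement of an N-haloamide anion to an isocyanate and a halide ion.

I start with the drawing. C1 carries O8, N6 and the ring carbon C5. N6 carries the formal negative charge and Br3. The ring bears a methyl group para to C5, away from the reacting atoms. On the right, N6 sits on C5, C1 sits between N6 and O8, and Br3 stands alone as an anion.

I list the changes. C5-N6 forms. C5-C1 breaks. N6-Br3 breaks. C1-N6 rises to a double bond. That gives me my questions. Does Br3 leave in a stage of its own, or does the ring move in the same event? If it is one event, which bond goes first? And which atom takes up the negative charge?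

I take the shape of the path now. The path runs in one stage. That leaves me one structure to study, with a single imaginary frequency of 429i cm-1.

Now the distances. The transition state has C5-N6 at 1.94 Å and C5-C1 at 1.60 Å and N6-Br3 at 2.56 Å at the transition state. I set those against the ends. The reactant end has an N6-Br3 distance of 1.94 Å at the reactant end of the path and a C5-C1 distance of 1.52 Å. The product end has a C5-N6 distance of 1.39 Å at the product end of the path.

Distances alone leave me short, so I turn to bond orders and charges, and I fix the terms: charges are IAO charges and bond orders are Wiberg bond orders in the IAO basis, at B3LYP-D3(BJ)/ma-def2-SVP (with p functions on hydrogen). My opening question gets its number here: the transition state has a bond order of 0.32 for N6-Br3 at the transition state. I compare that with the bond the ring is leaving: the bond order of C5-C1 at the transition state, 0.69, is larger than that of N6-Br3, 0.32.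

Which bond moves first? N6-Br3 stands at 66% of its change in bond order at the transition state. Along the path N6-Br3 changes before C5-N6. And the two bonds at C5? At the transition state, C5-N6 and C5-C1 are about equally far along. I place the structure on the path next: the saddle point is central.

Now the charge. The reactant end has Br3 with a charge of -0.07 e at the reactant end of the path, and the transition state has Br3 with a charge of -0.70 e at the transition state. For the atom it came from, the reactant end has N6 with a charge of -0.58 e at the reactant end of the path, and the transition state has N6 with a charge of -0.36 e at the transition state.

Only now do I ask how high this is. I fix the convention: barriers are counted from the minimum at the reactant end of the path; unless something else is named they are given in electronic energy, in a conductor-like polarizable continuum model of water, at ωB97M-V/def2-TZVP//B3LYP-D3(BJ)/ma-def2-SVP (with p functions on hydrogen); the geometries were optimised in that medium too. The calculation gives an 18.5 kcal/mol barrier in electronic energy above the minimum at the reactant end of the path at ωB97M-V/def2-TZVP//B3LYP-D3(BJ)/ma-def2-SVP (with p functions on hydrogen) in a conductor-like polarizable continuum model of water.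

Where does the step end? The path closes with a -40.3 kcal/mol reaction energy in electronic energy between the minima at the two ends of the path at ωB97M-V/def2-TZVP//B3LYP-D3(BJ)/ma-def2-SVP (with p functions on hydrogen) in a conductor-like polarizable continuum model of water.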